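What would one think first on seeing `COc1ccccc1[C:8](=[CH2:2])[CH2:1][Se@:6](C)=[O:3]>>COc1ccccc1[C:8]([CH2:2][O:3][Se:6]C)=[CH2:1]`? The forecaster thought of the carbon-selenium bond as long and weak, and it reasoned that such a bond should make the step easy. It reasoned that selenium should also readily accommodate its change of coordination. The forecaster concluded that the barrier should be low.

What is the step, as drawn? The step drawn here, read from left to right, is a [2,3]-sigmatropic rearrangement of an allylic sulfoxide or selenoxide (the Mislow-Evans type). The structures show C8 carrying the aryl ring with its methoxy group, C1 carrying Se6, and Se6 carrying O3 and a methyl group. C2-O3 forms and C1-Se6 breaks. Se6-O3 drops to a single bond, C2-C8 drops to a single bond, and C8-C1 rises to a double bond. The reacting atoms form a ring of five atoms at the transition state.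

Where should that transition state lie between the two ends? The forecaster expected the step to release energy, with a strong carbon-oxygen bond in the product. It concluded that the transition state should be early. One would then expect the carbon-selenium bond to be stretched only modestly and the carbon-oxygen bond to stay long.

How far apart do the reacting atoms stand at the saddle point? The breaking bond starts from a C1-Se6 distance of 2.01 Å at the reactant end of the path. The optimised structure has a C1-Se6 distance of 2.47 Å at the transition state. The forecast of 2.35 Å for C1-Se6 turned out 0.12 Å too short, which counts as a hit.

The forming bond comes next, and here the optimised structure shows a C2-O3 distance of 2.07 Å. The forecast of 2.15 Å for C2-O3 turned out 0.08 Å too long, which counts as a hit. The finished bond has a C2-O3 distance of 1.42 Å at the product end of the path.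

What do the atoms share at that point? On the bonding itself, bond orders are Wiberg bond orders in the IAO basis and charges are IAO charges, at B3LYP-D3(BJ)/def2-SVP. The two drawn bonds carry a C2-O3 bond order of 0.36 at the transition state and a C1-Se6 bond order of 0.43. Around the ring the calculation has a C8-C1 bond order of 1.38, a C2-C8 bond order of 1.45 and an Se6-O3 bond order of 1.16.

And the charges on the atoms that change partners? The selenium atom carries 1.11 e on Se6 at the reactant end of the path, and next comes 0.76 e on Se6 at the transition state. The oxygen atom shows -0.87 e on O3 at the reactant end of the path, then -0.71 e on O3 at the transition state.

How far along the way does all this stand? C2-O3 has covered 36% of the way to its product bond order, and C1-Se6 has covered 48% of the way to its product bond order. The two forming and breaking bonds have made 42% of their change in bond order on average, with a synchronicity of 0.86 at the transition state. Along the path the bonds change in one stage. The blind forecast that the transition state would be early does not hold: this is a central transition state.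

That leaves the energies. Here the level is ωB97M-V/def2-TZVP//B3LYP-D3(BJ)/def2-SVP in the gas phase, energies are told in electronic energy and a barrier is measured from the reactant at its lowest located minimum, save where something else is named. The calculation places the step as a whole at a reaction energy of -13.4 kcal/mol at ωB97M-V/def2-TZVP//B3LYP-D3(BJ)/def2-SVP in the gas phase, in electronic energy, between the reactant and the product, each at its lowest located minimum. For the climb, the computed answer is an 18.2 kcal/mol barrier at ωB97M-V/def2-TZVP//B3LYP-D3(BJ)/def2-SVP in the gas phase, in electronic energy, above the reactant at its lowest located minimum. The blind forecast of 11.0 kcal/mol for the barrier in electronic energy above the reactant at its lowest located minimum at ωB97M-V/def2-TZVP//B3LYP-D3(BJ)/def2-SVP in the gas phase turned out 7.2 kcal/mol too low.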